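Look first at the drawing: `Brc1ccc([NH2+:9][BH3-:8])cc1.C[N:4]=[CH2:2]>>Brc1ccc([NH:9][BH2:8])cc1.C[NH:4][CH3:2]`. What sits on the reacting atoms? N9 carries H9, the boron B8 and an aryl ring with a bromine para to N9. B8 carries H8 and two further hydrogens. N9 is drawn with a plus charge and B8 with a minus charge. On the other partner, N4 carries a methyl group, and C2 is a methylene end joined to N4 by a double bond. Which bonds must change? H9-N9 and B8-H8 break, and H9-N4 and H8-C2 form. C2-N4 drops to a single bond. The step drawn here, read from left to right, is a transfer of two hydrogens from an amine borane to an imine.

What can you reason from the structures alone? The forecaster pictured both hydrogens moving in one cyclic transition state. It reasoned that H8 should go as a hydride to the electrophilic C2 and that H9 should go as a proton to the basic N4. The forecaster argued that the bromophenyl group should make H9 more acidic and should weaken the boron-nitrogen dative bond. The forecaster expected that aryl group to lower the barrier somewhat. It reasoned that the reaction should be clearly exothermic because two strong single bonds to hydrogen should replace weaker bonds at boron and nitrogen.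

So how high is the barrier? Take one convention to begin with: what follows is electronic energy at ωB97M-V/def2-TZVP on geometries from B3LYP-D3(BJ)/def2-SVP in the gas phase, with each barrier counted from the separated molecules, wherever nothing else is named. On that footing the calculation gives a barrier of 8.3 kcal/mol at ωB97M-V/def2-TZVP//B3LYP-D3(BJ)/def2-SVP in the gas phase, in electronic energy, above the separated molecules. The blind forecast of 22.0 kcal/mol for the barrier in electronic energy above the separated molecules at ωB97M-V/def2-TZVP//B3LYP-D3(BJ)/def2-SVP in the gas phase turned out 13.7 kcal/mol too high.

Now change the kind of energy, one term at a time. Zero-point energy is the vibrational energy that a molecule keeps even at absolute zero. With that term included, you have a barrier of 7.4 kcal/mol at ωB97M-V/def2-TZVP//B3LYP-D3(BJ)/def2-SVP in the gas phase, in electronic energy with zero-point energy, above the separated molecules. Enthalpy brings a barrier of 6.8 kcal/mol at ωB97M-V/def2-TZVP//B3LYP-D3(BJ)/def2-SVP in the gas phase, in enthalpy, above the separated molecules. And free energy? Here you meet a barrier of 19.8 kcal/mol at ωB97M-V/def2-TZVP//B3LYP-D3(BJ)/def2-SVP in the gas phase, in free energy (harmonic, 1 atm), above the separated molecules. What about the low modes? Their treatment after Grimme gives a barrier of 20.1 kcal/mol at ωB97M-V/def2-TZVP//B3LYP-D3(BJ)/def2-SVP in the gas phase, in free energy (low modes after Grimme, 1 atm), above the separated molecules. Next comes the standard state, where you find a barrier of 17.9 kcal/mol at ωB97M-V/def2-TZVP//B3LYP-D3(BJ)/def2-SVP in the gas phase, in free energy (harmonic, 1 M), above the separated molecules. Both changes at once give a barrier of 18.2 kcal/mol at ωB97M-V/def2-TZVP//B3LYP-D3(BJ)/def2-SVP in the gas phase, in free energy (low modes after Grimme, 1 M), above the separated molecules.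

Every barrier so far starts from the separated molecules. Where else can you start the count? The complex of the two partners is a starting point of its own, and from it the calculation has a barrier of 20.0 kcal/mol at ωB97M-V/def2-TZVP//B3LYP-D3(BJ)/def2-SVP in the gas phase, in electronic energy, above the complex of the two partners. In free energy this start gives a barrier of 19.9 kcal/mol at ωB97M-V/def2-TZVP//B3LYP-D3(BJ)/def2-SVP in the gas phase, in free energy (harmonic, 1 atm), above the complex of the two partners.

Where does the step lead? The path ends with a reaction energy of -27.3 kcal/mol at ωB97M-V/def2-TZVP//B3LYP-D3(BJ)/def2-SVP in the gas phase, in electronic energy, between the minima at the two ends of the path. The separated molecules show a reaction energy of -33.7 kcal/mol at ωB97M-V/def2-TZVP//B3LYP-D3(BJ)/def2-SVP in the gas phase, in electronic energy, between the separate, relaxed molecules of the two sides. The blind forecast of -16.0 kcal/mol for the reaction energy in electronic energy between the separate, relaxed molecules of the two sides at ωB97M-V/def2-TZVP//B3LYP-D3(BJ)/def2-SVP in the gas phase turned out 17.7 kcal/mol too high.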